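How do these two molecules join up, and how high is the barrier of that step?

Start with the drawing: `C[C:6]#[N+:8][N-:9]c1ccccc1.C[C:3]#[C:1]C=O>>C[c:6]1[n:8][n:9](-c2ccccc2)[c:1](C=O)[c:3]1C`. In the first reactant, `C[C:6]#[N+:8][N-:9]c1ccccc1`, three atoms form a short chain: C6, N8 and N9. C6 carries a methyl group and is joined to N8 by a triple bond. N8 bears a formal positive charge, N9 bears a formal negative charge, and N9 carries the phenyl ring. The second reactant, `C[C:3]#[C:1]C=O`, is an alkyne, and its triple bond runs between C3 and C1. C3 carries a methyl group and C1 carries the formyl group, so the two ends of this triple bond are different.

The two ends of the chain are C6 and N9, and the two ends of the alkyne are C3 and C1. Two pairings can be drawn: C6 to C3 with N9 to C1, or C6 to C1 with N9 to C3. The product, `C[c:6]1[n:8][n:9](-c2ccccc2)[c:1](C=O)[c:3]1C`, has the first of these pairings. In it N9, with its phenyl ring, stands next to C1, with its formyl group, and C6 stands next to C3, so the two methyl groups stand on neighbouring ring carbons. Two bonds form in this step, C6-C3 and N9-C1. The ring of the product has five atoms, three carbons and two nitrogens. The phenyl ring, the formyl group and both methyl groups are carried over as drawn, and the formal charges on N8 and N9 are gone from the product as drawn.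

Each number in a solvent rests on single points at the gas-phase geometries, in electronic energy at B3LYP-D3(BJ)/def2-SVP, and is set against the gas phase; the barrier is counted from the complex of the two partners; up to 0.5 kcal/mol counts as about the same. The calculation finds a barrier of 6.2 kcal/mol in the gas phase for this step. C6 and C3 are the two carbons that carry the methyl groups. The conductor-like model lowers the barrier by 0.5 kcal/mol in acetonitrile and lowers it by 0.3 kcal/mol in toluene: both count as about the same as in the gas phase. N9 and C1 are the atoms that carry the phenyl ring and the formyl group. SMD raises the barrier by 0.2 kcal/mol in acetonitrile and raises it by 0.6 kcal/mol in toluene: the first counts as about the same as in the gas phase. Between the conductor-like model and SMD the barrier differs most for toluene: by 0.9 kcal/mol, SMD's being the higher. Charges are IAO charges. The labelled atoms are C6, N8 and N9 of the chain and C3 and C1 of the alkyne: C6-C3 and N9-C1 form between them, while C6-N8 and C3-C1, triple bonds as drawn in the reactants, end as bonds of the ring. Signs aside, the labelled atoms bear about as much charge at the transition state as at the reactant end of the path. In every 100 steps computed alike whose labelled atoms bear about as much charge, signs aside, at the transition state, acetonitrile in the conductor-like model lowers the barrier in 48, raises it in 17 and leaves it about the same in 35: this step belongs to the 35 with about the same barrier; in SMD acetonitrile leaves this step's barrier about the same.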